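For the step `C1N(CCN(C1)c1ccc(C(F)(F)F)cc1)C(=O)c1cc([nH][c:7](=[O:6])[nH:5]1)=O.[OH2:1]>>C(N1CCN(c2ccc(cc2)C(F)(F)F)CC1)(c1cc([nH][c:7]([n:5]1)[OH:6])=O)=O.[OH2:1]`, what does the transition state look like, and how high is the barrier to it?

The change drawn is a proton shift from a nitrogen to the oxygen of the carbonyl group beside it, with water carrying the proton.

The substrate is built on a six-membered ring with two ring nitrogens and two ring carbonyl groups. That ring carries an amide carbonyl group, whose nitrogen belongs to a second six-membered ring; a further nitrogen of that second ring bears a phenyl ring with a trifluoromethyl group in the para position. In the first ring, C7 stands between N5 and the other ring nitrogen and bears O6, while N5 bears H5 and is joined to the ring carbon that holds the amide group. N5-H5 breaks and H5-O1 forms; H1-O1 breaks and O6-H1 forms. In the product, O6 is a hydroxyl oxygen on C7 and N5 bears no hydrogen.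

How far do the two bonds that break stand from their reactant lengths at the saddle point? Which of the two new bonds is the longer there? And how do C7-O6 and C7-N5 compare in bond order?

The reactants have N5-H5 of length 1.02 Å at the start of the path and H1-O1 at 0.98 Å at the path's start. Beside these pictures stand N5-H5 at 1.32 Å at the saddle and H1-O1 at 1.20 Å in the transition state. Among the new bonds, O6-H1 in the transition state, 1.23 Å, is longer than H5-O1, 1.18 Å. The product side has an O6-H1 distance of 0.99 Å at the path's product end and H5-O1 at 0.98 Å at the product end of the path.

GFN2-xTB yielded the bond orders, of Wiberg's kind. Around H1 the calculation gives an O6-H1 bond order of 0.38 at the saddle and an H1-O1 bond order of 0.45. Around H5 stand an H5-O1 bond order of 0.51 and an N5-H5 bond order of 0.36. At C7 the optimised structure has a C7-O6 bond order of 1.35 and a C7-N5 bond order of 1.30.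

What does this arrangement cost in energy, and where does the step end?

Gas-phase electronic energy is meant, counted from the complex of both partners. A neural network potential named OrbMol v2 gave both geometries and energies. The potential approximates ωB97M-V with def2-TZVPD. A small network taught on like steps at the potential's target DFT level adjusted the electronic energies and left the geometries unchanged.

The step meets a barrier that comes to 20.1 kcal/mol. It comes out with a 9.0 kcal/mol reaction energy from one end of the path to the other, the products staying together as one complex. A single arrangement and conformer of the partners was followed, and a lower one is not ruled out. The electronic energies hold no zero-point energy, and a hydrogen moves in this step.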